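Notes to self, starting with the groups at the reacting atoms. The carbodiimide `Clc1ccccc1[N:8]=[C:4]=[N:10]c1ccccc1Cl` has two nitrogens, N8 and N10, and each carries a phenyl ring with chlorine on the ring carbon next to the one bonded to nitrogen. C4, the carbon between them, carries no substituent of its own. The partner is formic acid, `[O:9]=[CH:3][OH:5]`: a formyl group on the hydroxyl oxygen O5, with O9 as its carbonyl oxygen and H5 as the hydroxyl hydrogen. With labels, the step is `Clc1ccccc1[N:8]=[C:4]=[N:10]c1ccccc1Cl.[O:9]=[CH:3][OH:5]>>Clc1ccccc1[NH:8]/[C:4](=[N:10]/c1ccccc1Cl)[O:9][CH:3]=[O:5]`. The step drawn here, read from left to right, is an addition of a carboxylic acid to a carbodiimide over a ring of six, giving the O-acylisourea. The product side is the single molecule `[O:5]=[CH:3][O:9]/[C:4](=[N:10]\c1ccccc1Cl)[NH:8]c1ccccc1Cl`. Two bonds are new on that side. N8-H5 forms, placing the acid's hydrogen on N8. C4-O9 forms, tying the acid's carbonyl oxygen to the central carbon. One bond is gone: O5-H5 breaks. N8-C4 drops to a single bond. In the acid unit, O9-C3 drops to a single bond and C3-O5 rises to a double bond. The two oxygens therefore trade roles: O5, the hydroxyl oxygen of formic acid, is the carbonyl oxygen of the product, and O9, the carbonyl oxygen of formic acid, is the bridge between C3 and C4. The two nitrogens carry the same groups in the carbodiimide; in the product, N8 bears a hydrogen and N10 bears none. A reaction energy here is the product side's energy less the reactant side's, taken between the separate, relaxed molecules of the two sides; in this class two molecules become one; the level is B3LYP-D3(BJ)/def2-SVP in the gas phase, for geometries and harmonic frequencies too. The correction of this step is +2.8 kcal/mol: its reaction energy is -18.3 kcal/mol in electronic energy and -15.5 kcal/mol with zero-point energy. Joining two molecules into one turns part of their free motion into vibrations; each vibration holds zero-point energy even at absolute zero, and the product side carries more of that energy: the surplus is the correction. Whatever the class, over 30,156 computed steps in which two molecules become one, the largest with 28 non-hydrogen atoms, the median correction is +4.5 kcal/mol, four in five from +3.4 kcal/mol to +5.6 kcal/mol; for a similar step of a class not counted here the rule by the count of molecules says: add 4.5 kcal/mol to its electronic reaction energy; margin 1.1 kcal/mol. That count is mostly of cycloadditions, though, and a whole class of any kind can lie outside its margin. For the 71 steps counted in this class alone the correction has a median of +2.7 kcal/mol and spans +2.5 kcal/mol to +3.0 kcal/mol in four cases of five; the step told here stands inside that range. The class's own rule puts the reaction energy with zero-point energy of a further step of the class at its electronic reaction energy plus 2.7 kcal/mol, margin 0.3 kcal/mol (how far that range reaches from its median: at least four in five of the counted steps stay within that margin); the two margins come from how far the corrections scatter; the error of the level itself is in neither. The rule by the count of molecules, worked on this step, gives -13.8 kcal/mol where the calculation has -15.5 kcal/mol: 1.7 kcal/mol apart, outside that rule's margin of 1.1 kcal/mol. The class's rule yields -18.3 kcal/mol plus 2.7 kcal/mol, that is -15.6 kcal/mol, and leaves 0.1 kcal/mol to the computed -15.5 kcal/mol: inside the class's margin of 0.3 kcal/mol; here the class's rule comes nearer.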